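Here is the problem we put on the board: `[H]/N=[C:1](C)\[N:3]=[CH:7]/O>>[H]/N=[CH:1]\C.O[C:7]#[N:3]`. How high is the barrier of this fragmentation, and what is its reaction energy? The convention for the answer: barriers are counted from the reactant as the data set optimised it on its own; unless something else is named they are given in electronic energy, in the gas phase, at B3LYP-D3/TZVP. The energies are the RGD1 data set's own, at B3LYP-D3/TZVP; the set assigned the saddle point to this reaction with a trained classifier and reports no path followed from it at a DFT level; bond orders and charges are ours, at B3LYP-D3(BJ)/def2-SVP on the data set's geometries.

We read the reactant `[H]/N=[C:1](C)\[N:3]=[CH:7]/O` as drawn. C1 carries an imine nitrogen, a methyl group and N3. N3 is double-bonded to C7, and C7 carries a hydroxyl group and H7. On the product side we find two molecules, `[H]/N=[CH:1]\C` and `O[C:7]#[N:3]`. In the one, C1 holds the former H7 where N3 used to be. In the other, C7 keeps its oxygen and is drawn with a triple bond to N3.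

So the bookkeeping is short. C1-N3 breaks, C7-H7 breaks, and C1-H7 forms. The atoms C1, N3, C7 and H7 close a ring of four at the transition state, with the hydrogen handed between the two carbons.

That leaves us the questions. Where does H7 sit between its two carbons at the saddle point? For the lengths, C7-H7 at the transition state, 1.28 Å, is shorter than C1-H7, 1.60 Å. And how wide is the gap between C1 and N3 there? The calculation gives C1-N3 measuring 2.37 Å at the transition state.

Next we ask how far each bond has changed in bond order, and for that we need a definition: charges are IAO charges and bond orders are Wiberg bond orders in the IAO basis, at B3LYP-D3(BJ)/def2-SVP on the data set's geometries. On the two breaking bonds, the bond order of C1-N3 at the transition state, 0.29, is smaller than that of C7-H7, 0.55. In shares of the change, C1-N3 stands at 74% of its change in bond order at the transition state, while C7-H7 stands at 40% of its change in bond order and C1-H7 stands at 30% of its change in bond order. What of the bond that is drawn triple in the product? The calculation gives C7-N3 with a bond order of 2.22 at the transition state.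

Does the hydrogen carry charge while it sits between the carbons? The calculation gives H7 with a charge of -0.01 e, beside N3 with a charge of -0.46 e.

Where does the saddle point stand overall? On that count on average the three forming and breaking bonds stand at 48% of their change in bond order, and the saddle point is central.

Now the energies we were asked for. How high is the climb to this four-membered ring? The calculation gives a 96.0 kcal/mol barrier in electronic energy at B3LYP-D3/TZVP in the gas phase (above the reactant as the data set optimised it on its own). And how do the two fragments compare with the reactant? The calculation gives a reaction energy of 25.6 kcal/mol in electronic energy at B3LYP-D3/TZVP in the gas phase (between the molecules of the two sides, each as the data set optimised it on its own). For the way back, the calculation gives a reverse barrier in electronic energy at B3LYP-D3/TZVP in the gas phase (above the separate products, each as the data set optimised it on its own) that comes to 70.5 kcal/mol.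

In short: a barrier of 96.0 kcal/mol in electronic energy at B3LYP-D3/TZVP in the gas phase (above the reactant as the data set optimised it on its own); a reaction energy of 25.6 kcal/mol in electronic energy at B3LYP-D3/TZVP in the gas phase (between the molecules of the two sides, each as the data set optimised it on its own).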